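The groups at the reacting atoms can be read straight from the drawing: `CC(=O)C1(C(C)=O)C[CH:8]([S@@:6](C)=[O:9])[CH2:5]1>>CC(=O)C1(C(C)=O)C[CH:8]=[CH:5]1.C[S:6][OH:9]`. As drawn, from left to right, this step is a sulfoxide syn elimination. The reactant, `CC(=O)C1(C(C)=O)C[CH:8]([S@@:6](C)=[O:9])[CH2:5]1`, is a four-membered carbon ring. C8 is a ring carbon with one hydrogen and a methyl sulfinyl group, attached through S6. That sulfur also carries the methyl group and O9, with O9 drawn double-bonded to it, and S6 is drawn as a stereocentre. Next to C8 stands C5, a ring methylene, and H5 is one of its two hydrogens. The remaining ring positions are another methylene on C8 and, joined to both that methylene and C5, a carbon holding two acetyl groups. In the step, C8-S6 breaks. H5 passes from C5 to O9: H5-C5 breaks and H5-O9 forms. C5-C8 rises to a double bond, and S6-O9 drops to a single bond. The ring product is `CC(=O)C1(C(C)=O)[CH:5]=[CH:8]C1`. The other product is `C[S:6][OH:9]`, in which S6 carries the methyl group and O9, and O9 carries the former H5. Nothing was optimised in a solvent model: the gas-phase geometries are kept, and the energy in such a model is computed on them as they are; the level is B3LYP-D3(BJ)/def2-SVP throughout, and the kind of energy is electronic; the zero of every barrier is the reactant at its lowest located minimum. In a conductor-like polarizable continuum model of acetonitrile this step's barrier is 31.4 kcal/mol; in the SMD (solvation model based on density) continuum model of acetonitrile it is 30.6 kcal/mol, a shift of -0.8 kcal/mol with the change of model. With 117 steps of this class counted, eight of ten shifts lie from -1.0 kcal/mol to -0.4 kcal/mol, around a median of -0.7 kcal/mol; this step, itself not counted, lies within that span. As for a further step of this class, the barrier in the SMD model of acetonitrile is estimated as the one in the conductor-like model of acetonitrile less 0.7 kcal/mol, in most cases within 0.3 kcal/mol, the farthest that the span runs from its median; the margin is on the shift alone, not on how true either model is. This step's barrier by the rule is 31.4 kcal/mol less 0.7 kcal/mol, which is 30.7 kcal/mol, beside 30.6 kcal/mol computed in the SMD model of acetonitrile, a distance of 0.1 kcal/mol, inside the margin; with nothing taken off the gap would be 0.8 kcal/mol.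

How often such an estimate holds was counted on some computed cases of the class; for further cases it may hold less often.

The def2-SVP basis is too small for the bonds of oxidised sulfur. On the same geometries the more reliable ωB97M-V/def2-TZVP puts this step's gas-phase barrier 11.9 kcal/mol higher than B3LYP-D3(BJ)/def2-SVP does.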